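For the step `Cc1c(c(c(c2c1O[C@@](C[N:6]1CCCCC1)(C2)C)C)N)C.[CH3:4][Br:9]>>c1(C)c2C[C@](Oc2c(c(C)c1N)C)(C)C[N+:6]1([CH3:4])CCCCC1.[Br-:9]`, which bonds change, what does the transition state look like, and how high does the barrier lie?

N6 sits in a piperidine ring. Two ring methylene carbons are bonded to it, and its third substituent is a methylene group joined to a fully substituted ring carbon. That carbon bears a methyl group and the ring oxygen of the fused bicycle. C4 is a methyl carbon that carries three hydrogens and Br9. Both reactants are neutral as drawn. In kind, the step is a substitution of halide by a tertiary amine. The N6-C4 bond forms and the C4-Br9 bond breaks. In the product N6 carries a formal positive charge and Br9 is a bromide ion.

The forecaster reasoned that two neutral molecules giving an ion pair would find nothing to stabilise the growing charge separation. It expected the good leaving group, the methyl carbon and the strongly nucleophilic nitrogen to help. Attraction between the partners should also lower the apparent barrier. The forecaster pictured a late transition state, with substantial charge built up before bromide could leave. C4-Br9 should be stretched substantially, and N6-C4 should be well developed while remaining clearly longer than a finished bond.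

The optimised transition state has 2.02 Å for N6-C4 and 2.43 Å for C4-Br9 in the transition state. On the forming bond, the guess of 2.10 Å for N6-C4 was 0.08 Å too long. The forecast of 2.43 Å for C4-Br9 proved right to the printed digit. For reference, the reactant side has C4-Br9 measuring 1.94 Å at the path's start, and the product side has N6-C4 of length 1.50 Å at the product end.

How far have the two bonds changed in this structure? Here, the charges and the Wiberg bond orders are from GFN2-xTB. The transition state shows an N6-C4 bond order of 0.34 in the transition structure and a C4-Br9 bond order of 0.60. As to which partner gives electrons, the substrate has given up charge at the transition state, and the bromomethane has taken up charge at the transition state.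

The remaining question is the height of the step. The origin of the geometries and energies is a neural network potential named OrbMol v2. Counting starts at the separate molecules, in gas-phase electronic energy, where nothing else is named. The calculation returns a 24.5 kcal/mol barrier. The blind guess of 15.0 kcal/mol for the barrier was 9.5 kcal/mol too low. The path began from one initial conformer. The potential imitates ωB97M-V with def2-TZVPD.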